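`C/[C:4](N)=[C:1](/C)[NH:7][CH:6](C)O`

Student: How high is the climb when H6 moves from C6 to C4 in this molecule, and how does the move run?

Tutor: Let us begin with the drawing and take it slowly. C6 carries a methyl group, a hydroxyl group, H6 and N7. N7 carries one hydrogen of its own and links C6 to C1. C1 bears a methyl group and is double-bonded to C4, and C4 bears a methyl group and an amino group. Here is the reaction as drawn: `C/[C:4](N)=[C:1](/C)[NH:7][CH:6](C)O>>C[C@@H:4](N)/[C:1](C)=[NH+:7]\[C-:6](C)O`.

Now read across the arrow. C4-H6 forms and C6-H6 breaks, in the same step. C1-C4 drops to a single bond and N7-C1 rises to a double bond. The drawn product has a positive charge on N7 and a negative charge on C6, and the drawn reactant has no formal charges.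

Before any numbers, try reasoning the way a forecaster did from these structures alone. The forecaster pictured H6 moving as a hydride pushed by the lone pair of the enamine nitrogen. The forecaster reasoned that a neutral molecule turning into a charge-separated one should be strongly uphill. The forecaster thought that this charge separation would lift the barrier above that of ordinary hydrogen shifts. It reasoned that the product would pull the transition state toward its own side, so the transition state should be late. The forecaster inferred that the bond being lost would change first, with C6-H6 stretched before C4-H6 had gained much strength. It expected a single passage with no intermediate plateau.

Now we turn to the calculation, and two conventions come first. Barriers are counted from the minimum at the reactant end of the path; unless something else is named they are given in electronic energy, in the gas phase, at B3LYP-D3(BJ)/def2-SVP. Charges are IAO charges and bond orders are Wiberg bond orders in the IAO basis.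

Watch H6 between C4 and C6. 24% into the stretch of the path in which the bonds change, the electronic energy at B3LYP-D3(BJ)/def2-SVP in the gas phase stands at 46.1 kcal/mol above the minimum at the reactant end of the path; C4-H6 is 1.62 Å long (bond order 0.27), C6-H6 is 1.38 Å long (0.63).

Where does the transition state lie? The transition state lies at 33% of the stretch of the path in which the bonds change. The climb comes out as a 51.7 kcal/mol barrier in electronic energy above the minimum at the reactant end of the path at B3LYP-D3(BJ)/def2-SVP in the gas phase. Beside it stands a 57.1 kcal/mol barrier in electronic energy above the minimum at the reactant end of the path at ωB97M-V/def2-TZVP//B3LYP-D3(BJ)/def2-SVP in the gas phase. On the height, the blind forecast of 39.0 kcal/mol for the barrier in electronic energy above the minimum at the reactant end of the path at B3LYP-D3(BJ)/def2-SVP in the gas phase came out 12.7 kcal/mol too low. As for the position of the saddle point, the blind forecast that the transition state would be late does not hold: judged by how far the bond changes have come, the transition state is central. The forecast that the path would run in one stage holds: the path has a single stage.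

Do C6-H6 and C4-H6 change one after the other? The forecast that C6-H6 would change before C4-H6 along the path does not hold: along the path C6-H6 and C4-H6 change together. C6-H6 is half changed at 30% of the stretch of the path in which the bonds change, and C4-H6 is half changed at 31% of that stretch.

Look once more at C4-H6 and C6-H6. 49% into the stretch of the path in which the bonds change, the electronic energy at B3LYP-D3(BJ)/def2-SVP in the gas phase stands at 47.7 kcal/mol above the minimum at the reactant end of the path; C4-H6 is 1.17 Å long (bond order 0.78), C6-H6 is 1.94 Å long (0.14). At 49% of that stretch the path is not yet at its end: the energy there lies 13.1 kcal/mol above the minimum at the product end of the path. The calculation finds a reaction energy in electronic energy between the minima at the two ends of the path at B3LYP-D3(BJ)/def2-SVP in the gas phase that comes to 34.6 kcal/mol. This step's reaction energy is better taken from ωB97M-V/def2-TZVP, which on the same geometries gives +42.0 kcal/mol.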